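On seeing `[H]/N=[C:3](\[NH:2]O)[N:5](N)[CH:1]=C>>N=[C:3]=[N:5]N.C=[CH:1][NH:2]O`, the forecaster pictured the vinyl carbon C1 moving over from N5 to N2. The structures show what has to happen. C3 carries three nitrogens: N2 with its hydroxyl group, N5, and an imine nitrogen. N5 carries an amino group and the vinyl group, joined through C1. One new bond, N2-C1, must form, and two bonds, N5-C1 and N2-C3, must break. N5-C3 rises to a double bond, and C3 stands between two doubly bonded nitrogens in one product. In the other product C1 sits on N2, with the hydroxyl group still in place.

The forecaster pictured N2, C3, N5 and C1 in a ring of four atoms at the saddle point. It judged that ring to be awkward in shape and unfavourable for the electrons. It reasoned that the stable product with its linear C3 should take back some of the cost. The lone pairs on N5 and on its amino group were thought to push the same way. The hydroxyl group on N2 should pull electron density away and make N2 a poorer nucleophile, and that would nudge the barrier up. The forecaster guessed a single figure for the barrier from this balance.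

The geometry came next in its reasoning. The forecaster expected N2-C1 to be still long at the saddle point. It expected N2-C3 to be clearly stretched from a partly conjugated starting length. The forecaster reasoned that a forming bond still short of its final length and breaking bonds already loosened would put the saddle point neither clearly early nor clearly late. It concluded that the transition state would be central.

Now to the calculation. The saddle point it locates has a single imaginary frequency of 425i cm-1. Unless something else is named, an energy here is an electronic energy at B3LYP-D3(BJ)/def2-SVP in the gas phase, and a barrier is counted from the minimum at the reactant end of the path. The energy balance of the step comes to a reaction energy of 27.1 kcal/mol in electronic energy between the minima at the two ends of the path at B3LYP-D3(BJ)/def2-SVP in the gas phase.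

What does the climb cost? Two other methods are on hand for it. One of them gives a barrier in electronic energy above the minimum at the reactant end of the path at M06-2X/def2-TZVP//B3LYP-D3(BJ)/def2-SVP in the gas phase that comes to 70.7 kcal/mol. The second gives a barrier in electronic energy above the minimum at the reactant end of the path at ωB97M-V/def2-TZVP//B3LYP-D3(BJ)/def2-SVP in the gas phase that comes to 69.8 kcal/mol. The third figure is a barrier in electronic energy above the minimum at the reactant end of the path at B3LYP-D3(BJ)/def2-SVP in the gas phase that comes to 72.6 kcal/mol. The blind forecast of 46.0 kcal/mol for the barrier in electronic energy above the minimum at the reactant end of the path at B3LYP-D3(BJ)/def2-SVP in the gas phase came out 26.6 kcal/mol too low.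

Next come the bonds themselves, beginning with the new one. The path ends with N2-C1 at 1.40 Å at the product end of the path and passes through N2-C1 at 1.61 Å at the transition state. The forecast of 2.10 Å for N2-C1 came out 0.49 Å too long.

The old bond at N2 starts the path with N2-C3 at 1.40 Å at the reactant end of the path and then shows N2-C3 at 1.51 Å at the transition state. The forecast of 1.80 Å for N2-C3 came out 0.29 Å too long.

The bond that C1 has to give up goes from N5-C1 at 1.39 Å at the reactant end of the path to N5-C1 at 1.77 Å at the transition state. N5-C1 at the transition state, 1.77 Å, is longer than N2-C3, 1.51 Å.

By bond order is meant the Wiberg bond order in the IAO basis, by charge the IAO charge. How far has each bond come at the top of the climb? The structure there has an N2-C1 bond order of 0.71 at the transition state, an N5-C1 bond order of 0.55 and an N2-C3 bond order of 0.82. Between N5 and C3 it has an N5-C3 bond order of 1.27. N2-C1 stands at 63% of its change in bond order, and N5-C1 stands at 51% of its change in bond order. N2-C3 stands at 25% of its change in bond order. On average the three forming and breaking bonds stand at 46% of their change in bond order.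

What moves in the vibration at the saddle point? Of the stretching of the three forming and breaking bonds in the imaginary mode, N2-C1 makes up 46%. Of the stretching of the three forming and breaking bonds in the imaginary mode, N5-C1 makes up 47%. Of the stretching of the three forming and breaking bonds in the imaginary mode, N2-C3 makes up 7%.

As for the course of events, the path runs in one stage, and along the path N5-C1 changes before N2-C3. On the position of the saddle point along the path, the blind forecast that the transition state would be central holds: the transition state is central.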